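`CC/[N:4]=[C:3](\C)[CH-:5][N+:8]#[C:2]c1cccc([N+](=O)[O-])c1`

A meta-nitrophenyl group sits on C2 and an ethyl group on N4 in `CC/[N:4]=[C:3](\C)[CH-:5][N+:8]#[C:2]c1cccc([N+](=O)[O-])c1>>CC[n:4]1[c:3](C)[cH:5][n:8][c:2]1-c1cccc([N+](=O)[O-])c1`. As drawn, from left to right, this step is a ring closure of a C-imidoyl nitrile ylide to an imidazole. The nitro group stands meta to the benzene ring carbon that is bonded to C2. In the reactant, the five labelled atoms form an open chain in the sequence N4, C3, C5, N8, C2. N4 is joined to C3 by a double bond, and C3 carries a methyl group. C5 carries one hydrogen and the formal negative charge. N8, its neighbour in the chain, carries the formal positive charge and is joined to C2 by a triple bond. The reactant is neutral overall, and its two chain ends, C2 and N4, are the atoms that must bond. C2-N4 forms as the one new bond of the step. Written with localised double bonds, the product has further changes along the chain: C3-N4 drops to a single bond, C5-C3 rises to a double bond, and C2-N8 drops to a double bond. The product `CC[n:4]1[c:3](C)[cH:5][n:8][c:2]1-c1cccc([N+](=O)[O-])c1` is a five-membered ring and carries no formal charges outside the nitro group. In it, C2 bears the meta-nitrophenyl group between N4 and N8, while N4 has three neighbours: the ethyl group, C2 and C3. Geometries from B3LYP-D3(BJ)/def2-SVP; on them electronic energies in the gas phase, barriers from the reactant at its lowest located minimum. 2.0 kcal/mol at B3LYP-D3(BJ)/def2-SVP, 2.7 kcal/mol at ωB97M-V/def2-TZVP: this step's barrier moves by +0.7 kcal/mol between the two. For that change the class's median is -0.5 kcal/mol over 77 steps computed alike; eight of ten lie between -1.1 kcal/mol and +1.0 kcal/mol; this step lies inside that span. At -0.5 kcal/mol the class's median move adds little, so the allowance matters most; for a next step computed alike, put the ωB97M-V/def2-TZVP barrier at the B3LYP-D3(BJ)/def2-SVP barrier plus the class's median, allowance 1.5 kcal/mol: it held in eight of ten or more of these steps. By themselves this step's two barriers differ by 0.7 kcal/mol; after the median is added the sum, 1.5 kcal/mol, stands 1.2 kcal/mol away, within the allowance; on this step the median added makes the miss larger, not smaller. This step is not among the 77 steps counted.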